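`CC[N:9]=[N+:1]=[N-:5].CS(=O)(=O)/[CH:7]=[CH:3]/C>>CC[N:9]1[N:1]=[N:5][C@H:7](S(C)(=O)=O)[C@H:3]1C`

`CC[N:9]=[N+:1]=[N-:5].C/[CH:3]=[CH:7]/C>>CC[N:9]1[N:1]=[N:5][C@@H:7](C)[C@@H:3]1C`

As drawn, from left to right, either reaction is a 1,3-dipolar cycloaddition of an azide to an alkene.

One group separates the two reactions: the methylsulfonyl member has a methylsulfonyl group on C7, and the methyl member has a plain methyl group on that atom. Everything else in the two drawings is shared. The azide in each is ethyl azide, a chain of three nitrogens, N9, N1 and N5, with the ethyl group on N9. The alkene in each has its carbon-carbon double bond between C3 and C7, and C3 carries a methyl group. In the methyl member the alkene is therefore butene, with a methyl group at each end. In the methylsulfonyl member the sulfur of the changed group is bonded straight to C7. Two new bonds form in each reaction, N9-C3 and N5-C7. Nothing comes apart outright: C3-C7 drops to a single bond, and N9-N1 drops to a single bond. The changed group therefore sits on an atom that gains a bond, C7, and next to C3, the other such carbon. Each product is a triazoline, a ring of five atoms that runs N9, N1, N5, C7, C3, with a double bond drawn between N1 and N5.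

Either member's barrier starts from the separated molecules; at 1.0 kcal/mol or less a gap counts as too close to call; both levels use one set of geometries, optimised at B3LYP-D3(BJ)/def2-SVP; the numbers compared are electronic energies in the gas phase.

For the methylsulfonyl member the barrier at B3LYP-D3(BJ)/def2-SVP is 7.8 kcal/mol, for the methyl member it is 14.7 kcal/mol: the two lie 6.9 kcal/mol apart, and the methylsulfonyl member has the lower barrier.

At B3LYP-D3(BJ)/def2-TZVP the barrier is 13.9 kcal/mol for the methylsulfonyl member and 18.6 kcal/mol for the methyl member; between the two lies a gap of 4.7 kcal/mol, the methylsulfonyl member being the lower.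

Going from B3LYP-D3(BJ)/def2-SVP to B3LYP-D3(BJ)/def2-TZVP, the barrier of the methylsulfonyl member moves by +6.1 kcal/mol, that of the methyl member by +3.9 kcal/mol; with its sign, as the methyl member's barrier less the methylsulfonyl member's, the gap reads +6.9 kcal/mol and then +4.7 kcal/mol: a move of 2.2 kcal/mol.

Across 490 counted pairs of 505 reactions in this class, the median size of a barrier's move is 4.1 kcal/mol, that of a gap's move 0.5 kcal/mol; 1.0 kcal/mol or less is the move of eight gaps in ten; where the gap is called at B3LYP-D3(BJ)/def2-SVP, in 278 pairs, the order holds at B3LYP-D3(BJ)/def2-TZVP in 234, turns in none and is too close to call in 44; this pair is one of those counted.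

Where a further pair of the class comes in, carry the gap over from B3LYP-D3(BJ)/def2-SVP to B3LYP-D3(BJ)/def2-TZVP unchanged and allow 1.0 kcal/mol, which covers eight cases of ten; a single barrier is another matter: its median move, 4.1 kcal/mol, is at least twice the gap's, 0.5 kcal/mol; none of these numbers says how accurate either level is.

For this pair the gap's move is 2.2 kcal/mol: beyond the 1.0 kcal/mol that covers eight cases of ten; the order of the two holds, with the methylsulfonyl member the lower at B3LYP-D3(BJ)/def2-SVP as at B3LYP-D3(BJ)/def2-TZVP.

How often such an estimate holds was counted on some computed cases of the class; for further cases it may hold less often.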